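Start with the drawing: `CC[C:5](=[O:2])/[C:8](C(F)(F)F)=[C:6](/C)[O:3][C:4](C)=O`. C5 is a carbonyl carbon. It carries an ethyl group and a double bond to O2. Next to it stands C8, which bears the trifluoromethyl group and a double bond to C6. C6 carries a methyl group and O3. O3 is bonded to C4, the carbonyl carbon of an acetyl group.

Now the product: `CC/[C:5]([O:2][C:4](C)=O)=[C:8](\C(F)(F)F)[C:6](C)=[O:3]`. The acetyl group sits on O2 here. So O2-C4 forms and O3-C4 breaks. The acetyl group has moved from one oxygen to the other. The chain between the two oxygens answers that move. C6-O3 rises to a double bond. C5-C8 rises to a double bond. O2-C5 drops to a single bond. C8-C6 drops to a single bond. The trifluoromethyl group stays on C8. That settles the bonds.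

Now the energy. How high is the saddle point of this shift? And which number do I mean when I say "the barrier"? Does that number move when I change the kind of energy? By how much? I fix the convention now: barriers are counted from the reactant at its lowest located minimum; unless something else is named they are given in electronic energy, in the gas phase, at ωB97M-V/def2-TZVP//B3LYP-D3(BJ)/def2-SVP. For the shift of the acetyl group, the calculation finds a barrier in electronic energy above the reactant at its lowest located minimum at ωB97M-V/def2-TZVP//B3LYP-D3(BJ)/def2-SVP in the gas phase that comes to 11.7 kcal/mol.

I take the other kinds one at a time. I write down a barrier in electronic energy with zero-point energy above the reactant at its lowest located minimum at ωB97M-V/def2-TZVP//B3LYP-D3(BJ)/def2-SVP in the gas phase that comes to 11.4 kcal/mol. Enthalpy is my next stop. The step carries a barrier in enthalpy above the reactant at its lowest located minimum at ωB97M-V/def2-TZVP//B3LYP-D3(BJ)/def2-SVP in the gas phase that comes to 10.7 kcal/mol.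

Then free energy, with every vibration treated as harmonic. I note a barrier in free energy (harmonic, 1 atm) above the reactant at its lowest located minimum at ωB97M-V/def2-TZVP//B3LYP-D3(BJ)/def2-SVP in the gas phase that comes to 13.2 kcal/mol. I also want this move at the geometry level. Going from electronic energy to free energy (harmonic, 1 atm) at B3LYP-D3(BJ)/def2-SVP in the gas phase raises the barrier, counted from the reactant at its lowest located minimum, by 1.5 kcal/mol.

The low modes are the next thing to settle. I switch them to the treatment after Grimme and keep the same reference. With that treatment I get a barrier in free energy (low modes after Grimme, 1 atm) above the reactant at its lowest located minimum at ωB97M-V/def2-TZVP//B3LYP-D3(BJ)/def2-SVP in the gas phase that comes to 12.5 kcal/mol.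

One choice is left, the standard state. A standard state is the fixed reference concentration to which the free energy of every dissolved species is referred. I switch to the molar reference and go through both treatments again. For the low modes after Grimme, I record a barrier in free energy (low modes after Grimme, 1 M) above the reactant at its lowest located minimum at ωB97M-V/def2-TZVP//B3LYP-D3(BJ)/def2-SVP in the gas phase that comes to 12.5 kcal/mol. For the harmonic treatment, the step ends on a barrier in free energy (harmonic, 1 M) above the reactant at its lowest located minimum at ωB97M-V/def2-TZVP//B3LYP-D3(BJ)/def2-SVP in the gas phase that comes to 13.2 kcal/mol.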